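Question: how high is the barrier for opening the three-membered ring of `C=[C-][N+]1=NC1=C` to `C=C=NN=C=C`, and where along the path does the transition state lie?

The forecaster could see the two drawn structures, the list of changing bonds, the method and the medium. No length, no energy and no bond order lay before it. The drawn structures show this much. The ring of `C=[C-][N+:7]1=[N:2][C:1]1=C` is made of N7, N2 and C1. N7 bears the formal positive charge and is bonded to a carbon with a formal negative charge, which in turn is doubly bonded to a methylene end. C1 carries an exocyclic methylene group. N7-C1 breaks, and no new bond is made. In `C=C=[N:7][N:2]=[C:1]=C` no formal charges remain, and the chain is open from one methylene end to the other.

The forecaster reasoned that a small ring holding a double bond, with a further double bond at a ring carbon and separated charges, would sit high in energy. It reasoned that the anionic carbon would push its electron pair toward N7 while the ring opened, so that the charges would cancel as the bond stretched. The conjugation of the open chain was expected to be felt already at small extension of the bond. From a high-lying starting point and a neutral open chain at the end, the forecaster concluded that the step should release much energy and that the transition state should therefore come early. The breaking bond was expected to stretch only a little beyond its rest length at that point. The barrier was accordingly expected to be small.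

Now the geometry of the path. The calculation gives an N7-C1 distance of 1.42 Å at the reactant end of the path and an N7-C1 distance of 1.64 Å at the transition state. For the words used next, by bond order is meant the Wiberg bond order in the IAO basis, by charge the IAO charge, at B3LYP-D3(BJ)/def2-SVP. The calculation gives a bond order of 0.55 for N7-C1 at the transition state and a bond order of 1.45 for N2-C1. As a share of the whole change, N7-C1 stands at 38% of its change in bond order. As for the sequence, along the path the bonds change in one stage.

The question of height needs a convention: what follows is electronic energy at ωB97M-V/def2-TZVP on geometries from B3LYP-D3(BJ)/def2-SVP in the gas phase wherever nothing else is named, with each barrier counted from the minimum at the reactant end of the path. The calculation gives a barrier of 6.8 kcal/mol in electronic energy above the minimum at the reactant end of the path at ωB97M-V/def2-TZVP//B3LYP-D3(BJ)/def2-SVP in the gas phase. For the whole step it gives a reaction energy of -39.8 kcal/mol in electronic energy between the minima at the two ends of the path at ωB97M-V/def2-TZVP//B3LYP-D3(BJ)/def2-SVP in the gas phase.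

The verdicts come item by item. On the place of the saddle point: the blind forecast that the transition state would be early holds: the saddle point is early. On the breaking bond: the blind forecast of 1.85 Å for N7-C1 at the transition state came out 0.21 Å too long. On the height: the blind forecast of 10.0 kcal/mol for the barrier in electronic energy above the minimum at the reactant end of the path at ωB97M-V/def2-TZVP//B3LYP-D3(BJ)/def2-SVP in the gas phase came out 3.2 kcal/mol too high.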